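I start with what is drawn. One partner is `[CH:1]#[N+:8][CH2-:5]`. It has three heavy atoms in a row. C1 is a methine carbon, triply bonded to N8. N8 carries the formal positive charge. C5 is a methylene carbon with the formal negative charge, and it hangs on N8 by a single line.

The other partner is `CC(C)(C)C(=O)[CH:3]=[CH2:7]`. C7 is the terminal methylene of the alkene. C3 is the inner alkene carbon. C3 carries the ketone carbonyl, and beyond the carbonyl sits a tert-butyl group. C7 carries hydrogens alone.

The product is `CC(C)(C)C(=O)[C@@H:3]1[CH2:5][N:8]=[CH:1][CH2:7]1`. I trace its ring atom by atom: C3, C5, N8, C1, C7, and round again to C3. That is a five-membered ring. The acyl group still sits on C3, which is now a stereocentre.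

Now the bookkeeping. C1-C7 forms. C5-C3 forms. C7-C3 drops to a single bond, and C1-N8 drops from a triple to a double bond. Both ends of the three-atom partner are used, and both alkene carbons are used. In the computed transition state, the ketone carbonyl is s-cis to the reacting C7-C3 double bond.

What is open? Where on the path does the transition state lie? How high is it? Do the two new bonds change together, or one after the other? How do the two closing distances stand near the product end?

I need conventions before any number. On energies: unless something else is named, an energy here is an electronic energy at B3LYP-D3(BJ)/def2-SVP in the gas phase, and a barrier is counted from the complex of the two partners. On bonds: by bond order is meant the Wiberg bond order in the IAO basis, by charge the IAO charge.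

I walk from the reactant end. I look at the top of the path, and at the two gaps between carbon atoms that have to close. In the calculation, 22% into the stretch of the path in which the bonds change, the electronic energy at B3LYP-D3(BJ)/def2-SVP in the gas phase stands at 2.3 kcal/mol above the complex of the two partners; C1-C7 is 2.31 Å long (bond order 0.27), C5-C3 is 2.84 Å long (0.12).

That is the saddle point. On the path's own terms the calculation gives a barrier in electronic energy above the complex of the two partners at B3LYP-D3(BJ)/def2-SVP in the gas phase that comes to 2.3 kcal/mol. A single-point energy on the same geometry yields a barrier in electronic energy above the complex of the two partners at ωB97M-V/def2-TZVP//B3LYP-D3(BJ)/def2-SVP in the gas phase that comes to 3.9 kcal/mol.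

Next question: the sequence of the two new bonds. I let the whole path speak, and I do not judge it from a single point. By the computed bond orders, along the path C1-C7 changes before C5-C3.

Now to the far end of the path. What I want to see there is the energy, and how each of the two ring-closing contacts stands by length and by bond order. Close to the ring product, 97% into the stretch of the path in which the bonds change, the electronic energy at B3LYP-D3(BJ)/def2-SVP in the gas phase stands at 53.1 kcal/mol below the complex of the two partners; C1-C7 is 1.52 Å long (bond order 1.00), C5-C3 is 1.82 Å long (0.84).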